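Read the two molecules as drawn. In `C[C:5]([CH:8]=[CH2:4])=[CH2:3]` four carbons run C3, C5, C8, C4, with double bonds at both ends of the chain and a methyl group on C5. C3 and C4 are methylene ends. In `CN1C(=O)[CH:6]=[CH:1]C1=O` the double bond joins C6 and C1, each of which sits next to a carbonyl group. Both carbonyl groups are tied to one nitrogen, which bears a methyl group, and a five-membered ring results.

Which bonds must change? C4-C6 forms and C3-C1 forms. C8-C5 rises to a double bond. C4-C8 drops to a single bond, and the same holds for C5-C3 and C6-C1. The product is `CN1C(=O)[C@@H:6]2[CH2:4][CH:8]=[C:5](C)[CH2:3][C@@H:1]2C1=O`. At the endo transition state the reacting atoms make a ring of six atoms.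

How high would one guess the climb to be from the structures alone? The forecaster reasoned that the methyl group on C5 makes its molecule a slightly better donor of electrons. It thought that the two carbonyl groups leave the C6-C1 double bond poor in electrons. The forecaster concluded that this pairing should bring the barrier below that of an unsubstituted pair. For the reaction energy the forecaster argued that two pi bonds are traded for two sigma bonds while one pi bond is kept. It expected an energy release on that account.

An energy needs its convention: barriers are counted from the separated molecules; unless something else is named they are given in electronic energy, in the gas phase, at ωB97M-V/def2-TZVP//B3LYP-D3(BJ)/def2-SVP. For this saddle point the calculation finds an 11.2 kcal/mol barrier in electronic energy above the separated molecules at ωB97M-V/def2-TZVP//B3LYP-D3(BJ)/def2-SVP in the gas phase. On the height of the climb, the blind forecast of 14.0 kcal/mol for the barrier in electronic energy above the separated molecules at ωB97M-V/def2-TZVP//B3LYP-D3(BJ)/def2-SVP in the gas phase lies 2.8 kcal/mol over the calculated value. Between the two sides lies a reaction energy in electronic energy between the separate, relaxed molecules of the two sides at ωB97M-V/def2-TZVP//B3LYP-D3(BJ)/def2-SVP in the gas phase that comes to -52.2 kcal/mol. The blind forecast of -40.0 kcal/mol for the reaction energy in electronic energy between the separate, relaxed molecules of the two sides at ωB97M-V/def2-TZVP//B3LYP-D3(BJ)/def2-SVP in the gas phase lies 12.2 kcal/mol over the calculated value.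

From where else can the climb be counted? The two partners form a complex on the way to the saddle point, and from that starting point the same saddle point shows a 14.2 kcal/mol barrier in electronic energy above the complex of the two partners at ωB97M-V/def2-TZVP//B3LYP-D3(BJ)/def2-SVP in the gas phase. At the geometry's own level, counted from the complex of the two partners the barrier in electronic energy at B3LYP-D3(BJ)/def2-SVP in the gas phase is 5.3 kcal/mol higher than counted from the separated molecules. One caution: in a basis of this size each partner borrows the other's basis functions once the two are close, which lowers the complex and the transition state by a few kcal/mol against the separated molecules (basis-set superposition).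

What do other levels make of the same geometries? Side by side, on the geometries optimised at B3LYP-D3(BJ)/def2-SVP, the saddle point's and those of the minima on both sides, the barrier in electronic energy above the separated molecules in the gas phase comes to 4.0 kcal/mol at B3LYP-D3(BJ)/def2-SVP, 8.3 kcal/mol at B3LYP-D3(BJ)/def2-TZVP, 5.8 kcal/mol at PBE0-D3(BJ)/def2-TZVP, 12.6 kcal/mol at ωB97X-D/def2-TZVP and 11.2 kcal/mol at ωB97M-V/def2-TZVP. Against the geometry's own level, going from B3LYP-D3(BJ)/def2-SVP to B3LYP-D3(BJ)/def2-TZVP//B3LYP-D3(BJ)/def2-SVP, in electronic energy in the gas phase, raises the barrier, counted from the separated molecules, by 4.3 kcal/mol. With another functional, going from B3LYP-D3(BJ)/def2-SVP to PBE0-D3(BJ)/def2-TZVP//B3LYP-D3(BJ)/def2-SVP, in electronic energy in the gas phase, raises the barrier, counted from the separated molecules, by 1.9 kcal/mol. With a third, going from B3LYP-D3(BJ)/def2-SVP to ωB97X-D/def2-TZVP//B3LYP-D3(BJ)/def2-SVP, in electronic energy in the gas phase, raises the barrier, counted from the separated molecules, by 8.7 kcal/mol.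

What does a surrounding medium do? For the first medium, going from the gas phase to a conductor-like polarizable continuum model of toluene at B3LYP-D3(BJ)/def2-SVP, in electronic energy, moves the barrier, counted from the separated molecules, by 0.1 kcal/mol, which counts as about the same. For the second, going from the gas phase to a conductor-like polarizable continuum model of acetonitrile at B3LYP-D3(BJ)/def2-SVP, in electronic energy, moves the barrier, counted from the separated molecules, by 0.3 kcal/mol, which counts as about the same.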